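In `[CH2:4]=[CH:8][C:9](=[CH2:1])C(F)(F)F`, a diene with a chain of four carbons, the trifluoromethyl group sits on the inner carbon C9. C9 is joined to the methylene end C1 by a double bond and to C8 by a single bond. C8 carries one hydrogen and is double-bonded to the second methylene end, C4. C1 and C4 bear only hydrogen. In the partner, `N#C/[CH:6]=[CH:2]/Cl`, two alkene carbons carry one hydrogen each: C6 bears the cyano group and C2 bears a chlorine atom, and these two groups lie on opposite sides of the double bond. C1 stands directly beside the carbon with the trifluoromethyl group, whereas C8 separates C4 from that carbon. The reaction as drawn is `FC(F)(F)[C:9]([CH:8]=[CH2:4])=[CH2:1].N#C/[CH:6]=[CH:2]/Cl>>N#C[C@@H:6]1[CH2:1][C:9](C(F)(F)F)=[CH:8][CH2:4][C@H:2]1Cl`. C4-C2 forms between one methylene end and the chlorine-bearing carbon, and C1-C6 forms between the other methylene end and the cyano-bearing carbon. C4-C8 drops to a single bond, C9-C1 drops to a single bond, C2-C6 drops to a single bond, and C8-C9 rises to a double bond. The product holds every atom of both partners. This product, `N#C[C@@H:6]1[CH2:1][C:9](C(F)(F)F)=[CH:8][CH2:4][C@H:2]1Cl`, is a cyclohexene: a ring of six carbons with one double bond. C9 still bears the trifluoromethyl group and is now the substituted end of the ring double bond, and C8, with its one hydrogen, is the other end. C1 and C4 are ring methylene groups on either side of that double bond. C6 still bears the cyano group and is bonded to C1, with C1 as the one ring atom between C6 and C9. C2 still bears the chlorine atom, is bonded to C4 and C6, and stands opposite C9 across the ring. C2 and C6 are neighbouring stereocentres as drawn, each with one hydrogen. For this reaction's class there is a card, counted over 50 reactions that we computed ourselves; as drawn, each is a Diels-Alder reaction, and each has a path that joins its two ends; all of them are computed here along the path that puts the dienophile's carbonyl, cyano or nitro group exo (away from the diene's inner carbons) and places the carbon that bears it 1,3 to the diene's substituted carbon on the new ring, and pair a 2-substituted open-chain diene with an (E)-1,2-disubstituted alkene. The level is ωB97M-V/def2-TZVP//B3LYP-D3(BJ)/def2-SVP in the gas phase, the energies are electronic, and a barrier counts from the separated molecules. The card's barriers have a median of 19.4 kcal/mol; eight of ten lie between 16.4 kcal/mol and 24.2 kcal/mol. With each member left out in turn, the median of the others misses its barrier by 2.6 kcal/mol on the mean and comes within two kcal/mol for 54% of them. Left out in its turn, this reaction is given 19.4 kcal/mol. The calculation gives a barrier of 19.2 kcal/mol. That lies inside the span of the card's middle eight tenths. At 0.2 kcal/mol too high, the estimate's miss is smaller than the card's mean error of 2.6 kcal/mol. At the saddle point, for C4-C2 the card's middle eight tenths run from 2.07 Å to 2.18 Å, the card's estimate is 2.13 Å, the calculated length 2.19 Å; for C1-C6 the card's middle eight tenths run from 2.26 Å to 2.47 Å, the card's estimate is 2.38 Å, the calculated length 2.33 Å. By how far its bonds have changed, this is an early transition state.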